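Bonds first, and I read them off the drawing: `O=C(NCCOC)c1cc(-c2ccc3c(ccnc3c2)Cl)cc(c1)CNc1ccc(c(OC[CH:4]=[CH2:1])[c:7]1)Cl>>c1(NCc2cc(cc(c2)-c2ccc3c(Cl)ccnc3c2)C(=O)NCCOC)ccc(Cl)c2OC[C@H:4]([CH2:1])[c:7]21`. C4-C7 forms. That is the one new bond drawn. No bond is drawn as breaking. C1-C4 becomes single.

What happens here is an attack of an aryl radical on an allyl group that closes a five-membered ring.

Now the surroundings. C7 is a carbon of the chlorinated benzene ring, and it carries the radical in the reactant. Its two ring neighbours bear the amine nitrogen and the ether oxygen. That oxygen holds a methylene carbon, and this methylene carbon holds C4. C1 is the terminal methylene end of the allyl group. The chlorine stands on the ring carbon next to the one bearing oxygen, so it is meta to C7. In the product, C4 is bonded to C1, C7 and the methylene carbon of the ring, and C1 carries the radical.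

I write down what is open. How close are C4 and C7 in the transition state? How far has C1-C4 stretched there? How high is the barrier? Where does the step finish?

I commit to the geometries now. The reactant has C1-C4 of length 1.32 Å at the path's start. The transition state has C4-C7 measuring 2.30 Å in the transition structure, alongside C1-C4 measuring 1.35 Å at the saddle. The product has C4-C7 measuring 1.52 Å at the path's product end, alongside C1-C4 measuring 1.48 Å at the path's end.

That settles the geometry questions. On to the energy: the scale is gas-phase free energy (1 atm, 298 K, low modes treated after Grimme), from the minimum at the start of the path. The origin of the energies and geometries is OrbMol v2 (a neural network potential). I take the height of the step. Closing this ring costs a 4.3 kcal/mol barrier. One question remains, and the balance of the step answers it with a reaction energy of -30.0 kcal/mol, between the path's two minima. The path started from a single starting conformer. The potential imitates ωB97M-V/def2-TZVPD.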